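Start with which groups sit on the reacting atoms of `CC[C:8]#[N+:2][CH2-:5]` and `C1CC1[CH:9]=[CH2:6]`. In the ylide, C5 is a bare methylene carbon with the formal negative charge, bound to N2, which has the formal positive charge. N2 is triply bound to C8, and the ethyl group stands on C8. In the alkene, C6 is a bare methylene end, and C9, doubly bound to it, carries the cyclopropyl ring. Each molecule thus offers one substituted carbon and one unsubstituted carbon. What has to be settled is which end meets which.

Two pairings are open. In the substituted carbon at substituted carbon path, `CC[C:8]#[N+:2][CH2-:5].C1CC1[CH:9]=[CH2:6]>>CC[C:8]1=[N:2][CH2:5][CH2:6][C@H:9]1C1CC1`, C8-C9 forms and C5-C6 forms. In the substituted carbon at unsubstituted carbon path, `CC[C:8]#[N+:2][CH2-:5].C1CC1[CH:9]=[CH2:6]>>CC[C:8]1=[N:2][CH2:5][C@@H:9](C2CC2)[CH2:6]1`, C8-C6 forms and C5-C9 forms. Either way two new carbon-carbon bonds close a five-membered ring. In `CCC1=NCC[C@H]1C1CC1` the ring carbons bearing the ethyl group and the cyclopropyl ring are neighbours; in `CCC1=NC[C@@H](C2CC2)C1` a methylene stands between them.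

What could one anticipate from the structures alone? The forecaster reasoned that C8 would carry the larger amplitude of the ylide's filled orbital. The forecaster thought that the cyclopropyl group would shift the alkene's empty-orbital amplitude onto C6. It expected C8 to join C6 and C5 to join C9. The forecaster argued that forcing the ethyl-bearing C8 onto C9 would also bring two substituted centres together in one forming bond. The forecaster expected that the substituted carbon at unsubstituted carbon path would have the lower barrier.

What follows is electronic energy at ωB97M-V/def2-TZVP on geometries from B3LYP-D3(BJ)/def2-SVP in the gas phase, with each barrier counted from the separated molecules, wherever nothing else is named. Now the two barriers. The blind forecast that the substituted carbon at unsubstituted carbon path would have the lower barrier does not hold: the barrier in electronic energy above the separated molecules at ωB97M-V/def2-TZVP//B3LYP-D3(BJ)/def2-SVP in the gas phase on the substituted carbon at substituted carbon path, 6.7 kcal/mol, and that on the substituted carbon at unsubstituted carbon path, 7.4 kcal/mol, are about the same.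

How wide is the gap between them? The barrier in electronic energy above the separated molecules at ωB97M-V/def2-TZVP//B3LYP-D3(BJ)/def2-SVP in the gas phase of the substituted carbon at unsubstituted carbon path and that of the substituted carbon at substituted carbon path lie 0.7 kcal/mol apart, which counts as about the same. And can either path be named from that? The substituted carbon at substituted carbon path and the substituted carbon at unsubstituted carbon path lie too close to name a winner.

What do the transition states look like in terms of the bonds being made? That question needs a yardstick. By bond order is meant the Wiberg bond order in the IAO basis, at B3LYP-D3(BJ)/def2-SVP.

How far have the two new bonds come on the path that joins the two substituted carbons? C8-C9 has made 23% of its change in bond order at the transition state of the substituted carbon at substituted carbon path, and C5-C6 has made 25% of its change in bond order. Does one of the pair run ahead there? At the transition state of the substituted carbon at substituted carbon path, C5-C6 and C8-C9 are about equally far along.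

The other pairing has to be asked the same things. C8-C6 has made 25% of its change in bond order at the transition state of the substituted carbon at unsubstituted carbon path, and C5-C9 has made 24% of its change in bond order. And the balance within this pair? C8-C6 and C5-C9 are about equally far along at the transition state of the substituted carbon at unsubstituted carbon path.

Where do these saddle points lie along the way to the rings? The transition state is early in both paths. Set side by side, how do the two paths compare in bond making? The two paths are about the same in the mean share of their change in bond order that the two forming bonds have made and the synchronicity, all at the transition state.

What of the far end of each path, the two ring products? The reaction energy in electronic energy between the separate, relaxed molecules of the two sides at ωB97M-V/def2-TZVP//B3LYP-D3(BJ)/def2-SVP in the gas phase on the substituted carbon at substituted carbon path, -77.7 kcal/mol, and that on the substituted carbon at unsubstituted carbon path, -77.7 kcal/mol, are about the same.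

One check remains: what do the barriers look like at the level that supplied the geometries? The barrier in electronic energy above the separated molecules at B3LYP-D3(BJ)/def2-SVP in the gas phase on the substituted carbon at substituted carbon path, 4.1 kcal/mol, and that on the substituted carbon at unsubstituted carbon path, 4.7 kcal/mol, are about the same.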